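`Cl[C:9]([CH:2]=[CH2:5])=[CH2:1].C[CH:3]=[S:4]`

I start with the ring of six atoms in which the bonds change: C1, C9, C2, C5, C3 and S4. The reaction as drawn is `Cl[C:9]([CH:2]=[CH2:5])=[CH2:1].C[CH:3]=[S:4]>>C[C@@H:3]1[CH2:5][CH:2]=[C:9](Cl)[CH2:1][S:4]1`. I read it atom by atom. The chlorine sits on C9. The methyl group sits on C3. The thiocarbonyl partner brings C3 and S4. Two bonds form: C5-C3 and C1-S4. C3-S4 drops to a single bond. C5-C2 drops to a single bond. C9-C1 drops to a single bond. C2-C9 rises to a double bond. The product is a ring of five carbons and one sulfur, with its one remaining double bond between C2 and C9. The step drawn here, read from left to right, is a hetero-Diels-Alder reaction of a diene with a thiocarbonyl compound. The transition state is endo, with methyl as the reference group.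

Now I ask what is open. How high is this saddle point? Which number do I mean when I say "the barrier"? Does that number move when I change the kind of energy? Where does the product lie?

I fix my convention before I quote anything. What follows is electronic energy at ωB97M-V/def2-TZVP on geometries from B3LYP-D3(BJ)/def2-SVP in the gas phase, with each barrier counted from the separated molecules, wherever nothing else is named. I begin with the bare saddle point, which has a barrier that comes to 11.5 kcal/mol above the separated molecules, in electronic energy at ωB97M-V/def2-TZVP//B3LYP-D3(BJ)/def2-SVP in the gas phase. With zero-point energy, the step shows a barrier that comes to 13.3 kcal/mol above the separated molecules, in electronic energy with zero-point energy at ωB97M-V/def2-TZVP//B3LYP-D3(BJ)/def2-SVP in the gas phase. Next I write down a barrier that comes to 12.5 kcal/mol above the separated molecules, in enthalpy at ωB97M-V/def2-TZVP//B3LYP-D3(BJ)/def2-SVP in the gas phase. Then I move on to free energy, and the calculation places the step at a barrier that comes to 26.0 kcal/mol above the separated molecules, in free energy (harmonic, 1 atm) at ωB97M-V/def2-TZVP//B3LYP-D3(BJ)/def2-SVP in the gas phase. I turn to the treatment of the low modes and note a barrier that comes to 26.4 kcal/mol above the separated molecules, in free energy (low modes after Grimme, 1 atm) at ωB97M-V/def2-TZVP//B3LYP-D3(BJ)/def2-SVP in the gas phase.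

One choice remains. The standard state of a dissolved species is the reference concentration at which its free energy is counted. On that reference I hold a barrier that comes to 24.1 kcal/mol above the separated molecules, in free energy (harmonic, 1 M) at ωB97M-V/def2-TZVP//B3LYP-D3(BJ)/def2-SVP in the gas phase. With the low modes treated the other way, I commit to a barrier that comes to 24.5 kcal/mol above the separated molecules, in free energy (low modes after Grimme, 1 M) at ωB97M-V/def2-TZVP//B3LYP-D3(BJ)/def2-SVP in the gas phase.

Now I go to where the step leads. The step has a -38.0 kcal/mol reaction energy between the minima at the two ends of the path, in electronic energy at ωB97M-V/def2-TZVP//B3LYP-D3(BJ)/def2-SVP in the gas phase. The path also has a -34.5 kcal/mol reaction energy between the minima at the two ends of the path, in electronic energy at B3LYP-D3(BJ)/def2-SVP in the gas phase.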